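`CC(=O)N(C)[C:1]([CH2:8][CH2:6][CH:3]=[CH2:4])=[CH2:5]`

A: On seeing `C=CCCC(=C)N(C)C(C)=O`, the forecaster thought of a six-carbon chain that could close on itself. The chain runs C4, C3, C6, C8, C1, C5, with a double bond at each end and the single bond C6-C8 in the middle.

B: And the labelled reaction?

A: `CC(=O)N(C)[C:1]([CH2:8][CH2:6][CH:3]=[CH2:4])=[CH2:5]>>CC(=O)N(C)[C:1](=[CH2:8])[CH2:5][CH2:4][CH:3]=[CH2:6]`. C6-C8 breaks. C4-C5 forms. The amide nitrogen stays on C1 throughout, and the drawn product is the same compound as the reactant.

B: What did the forecaster make of that sameness?

A: The forecaster reasoned that swapping C5 and C8 relates the forming bond to the breaking bond. It reasoned that the transition state should therefore be central, and that the two bonds should be of equal length there.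

B: And the lengths themselves?

A: The forecaster pictured the nitrogen on C1 as a donor that would support radical or cationic character growing on that carbon. It thought this would pull the two allyl pieces into a compact, diyl-like arrangement. The two end-to-end distances were expected to be shorter than in an unsubstituted diene.

B: The acetyl group shares that lone pair, though.

A: The forecaster argued exactly that, and it judged that the donor effect would be moderate. The barrier was expected to lie somewhat below that of the bare diene.

B: Then to the optimised saddle point. What shape has it?

A: The reacting atoms form a ring of six atoms, a chair, and the vibrational analysis has a single imaginary frequency of 533i cm-1. The new bond comes first in my account: the structure has a C4-C5 distance of 2.07 Å at the transition state, on its way to a C4-C5 distance of 1.55 Å at the product end of the path.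

B: How does that sit against the number proposed beforehand?

A: The blind forecast of 1.92 Å for C4-C5 at the transition state was 0.15 Å too short, which counts as a hit.

B: And the bond that opens?

A: It starts from a C6-C8 distance of 1.55 Å at the reactant end of the path, and the saddle point shows a C6-C8 distance of 2.07 Å at the transition state. On this second distance, the forecast of 1.92 Å for C6-C8 was 0.15 Å too short, which counts as a hit.

B: Lengths are one gauge. What about the electrons?

A: A convention before that: charges are IAO charges and bond orders are Wiberg bond orders in the IAO basis, at B3LYP-D3(BJ)/def2-SVP. The analysis finds C4-C5 with a bond order of 0.49 at the transition state and C6-C8 with a bond order of 0.49. Within the two allyl pieces there are C3-C6 with a bond order of 1.43 and C4-C3 with a bond order of 1.43.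

B: And the pair on the side of C1?

A: There the values are C8-C1 with a bond order of 1.40 and C1-C5 with a bond order of 1.40.

B: How far along is the whole change?

A: On average the two forming and breaking bonds stand at 50% of their change in bond order. The same analysis yields a synchronicity of 1.00 at the transition state, and the path has a single stage.

B: Where on the path does that place the saddle point?

A: The blind forecast that the transition state would be central holds: this is a central transition state.

B: Does charge move at the ends of the chain?

A: For the forming bond, take C4 with a charge of -0.29 e at the reactant end of the path beside C4 with a charge of -0.25 e at the transition state. Its partner has C5 with a charge of -0.29 e at the reactant end of the path and C5 with a charge of -0.27 e at the transition state.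

B: Now the height. Under which convention?

A: Energies are given in enthalpy at ωB97M-V/def2-TZVP//B3LYP-D3(BJ)/def2-SVP in the gas phase, unless something else is named, and a barrier is counted from the reactant at its lowest located minimum. The two sides being one compound, the calculation returns a 0.0 kcal/mol reaction energy in enthalpy between the separate, relaxed molecules of the two sides at ωB97M-V/def2-TZVP//B3LYP-D3(BJ)/def2-SVP in the gas phase.

B: Does a surrounding medium touch the climb?

A: Going from the gas phase to the SMD (solvation model based on density) continuum model of toluene at B3LYP-D3(BJ)/def2-SVP, in electronic energy, moves the barrier, counted from the reactant at its lowest located minimum, by 0.4 kcal/mol, which counts as about the same. For the other solvent, going from the gas phase to the SMD (solvation model based on density) continuum model of acetonitrile at B3LYP-D3(BJ)/def2-SVP, in electronic energy, moves the barrier, counted from the reactant at its lowest located minimum, by 0.6 kcal/mol, which counts as about the same.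

B: And the climb itself?

A: One other functional reports a barrier of 34.1 kcal/mol in enthalpy above the reactant at its lowest located minimum at PBE0-D3(BJ)/def2-TZVP//B3LYP-D3(BJ)/def2-SVP in the gas phase. The reference method has a barrier of 38.3 kcal/mol in enthalpy above the reactant at its lowest located minimum at ωB97M-V/def2-TZVP//B3LYP-D3(BJ)/def2-SVP in the gas phase.

B: Against the figure named in advance?

A: The blind forecast of 29.0 kcal/mol for the barrier in enthalpy above the reactant at its lowest located minimum at ωB97M-V/def2-TZVP//B3LYP-D3(BJ)/def2-SVP in the gas phase was 9.3 kcal/mol too low.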